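Faced with `C1C[N+:1]([O-:8])=[CH:4]C1.C[C:5](C)=[CH:3]OC(F)(F)F>>C[C:5]1(C)[C@H:4]2CCC[N:1]2[O:8][C@H:3]1OC(F)(F)F`, the forecaster reasoned that the oxygen on C3 would push electron density onto C5. The step drawn here, read from left to right, is a 1,3-dipolar cycloaddition of a nitrone to an alkene. Partner A is `[O-:8][N+:1]1=[CH:4]CCC1`, which bears N1, C4 and O8, and partner B is `C[C:5](C)=[CH:3]OC(F)(F)F`, which bears C3 and C5.

What do the drawn structures require? Partner A is a ring of five atoms in which N1 carries a formal positive charge, O8 carries a formal negative charge, and C4 is drawn double to N1. In partner B, C5 bears two methyl groups and is drawn double to C3, which bears one hydrogen and the trifluoromethoxy group. Two new bonds form, C4-C5 and O8-C3. C4-N1 drops to a single bond, and C5-C3 drops to a single bond. The product has a new ring of five atoms, N1, O8, C3, C5 and C4, fused to the old ring at N1 and C4. C5 has no hydrogen, so it ends up as a quaternary carbon.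

How would the two new bonds stand at the saddle point? The forecaster reasoned that C5 would be the nucleophilic end of the alkene. It expected that end to pair with an electrophilic C4. It expected the carbon-carbon bond to be further advanced than the carbon-oxygen bond. The forecaster reasoned that the trifluoromethyl group would drain the donating power of the ether oxygen. The two methyl groups on C5 should also keep C4-C5 somewhat longer. The forecaster concluded that the transition state would be moderately uneven and central.

How high would the climb be? The forecaster thought that the trifluoromethoxy group would deactivate the alkene. It reasoned that building a quaternary centre at C5 would also cost energy. The forecaster judged that both features would weigh on the barrier above the complex of the two partners.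

What form does the path take in the calculation? The path has a single stage. Its saddle point has a single imaginary frequency of 431i cm-1. The reacting atoms form a ring of five atoms there, and the shape is endo. In the motion across that saddle point, C4-C5 makes up 55% of the stretching of the two forming bonds in the imaginary mode, and O8-C3 makes up 45% of the stretching of the two forming bonds in the imaginary mode.

How long is the new carbon-carbon contact at the saddle point? The optimised structure has a C4-C5 distance of 2.19 Å at the transition state. The forecast of 2.18 Å for C4-C5 came out 0.01 Å too short, which counts as a hit. The finished ring has a C4-C5 distance of 1.55 Å at the product end of the path.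

And the contact between oxygen and carbon? Here the computed geometry shows an O8-C3 distance of 2.01 Å at the transition state. The forecast of 2.32 Å for O8-C3 came out 0.31 Å too long. The finished ring has an O8-C3 distance of 1.38 Å at the product end of the path.

By bond order is meant the Wiberg bond order in the IAO basis, by charge the IAO charge, at B3LYP-D3(BJ)/def2-SVP. How far have the two new bonds come at the saddle point? The bond order of C4-C5 at the transition state, 0.40, and that of O8-C3, 0.39, are about the same. Within the old frameworks of the partners stand a bond order of 1.32 for C4-N1 at the transition state, a bond order of 1.39 for C5-C3 and a bond order of 1.20 for O8-N1. Measured along the whole path, C4-C5 has made 42% of its change in bond order, and O8-C3 has made 37% of its change in bond order. On average the two forming bonds stand at 39% of their change in bond order. The blind forecast that the transition state would be central does not hold: the transition state is early.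

What remains is the energy. The setting, unless another is named: free energy (low modes after Grimme, 1 atm), ωB97M-V/def2-TZVP//B3LYP-D3(BJ)/def2-SVP, the gas phase, with a barrier measured from the complex of the two partners. Between the two ends of the path lies a reaction energy of -25.0 kcal/mol at ωB97M-V/def2-TZVP//B3LYP-D3(BJ)/def2-SVP in the gas phase, in free energy (low modes after Grimme, 1 atm), between the minima at the two ends of the path.

What does it take to bring the two partners into the shape they have at the saddle point? The electronic distortion energy of partner A at B3LYP-D3(BJ)/def2-SVP in the gas phase, 16.9 kcal/mol, and that of partner B, 16.1 kcal/mol, are about the same. The 16.9 kcal/mol of electronic energy to distort partner A, the 16.1 kcal/mol of electronic energy to distort partner B and the electronic interaction energy of -22.9 kcal/mol between them add up to the barrier of 10.1 kcal/mol in electronic energy above the separated molecules at B3LYP-D3(BJ)/def2-SVP in the gas phase.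

How high, then, is the climb from the complex? The calculation gives a barrier of 26.1 kcal/mol at ωB97M-V/def2-TZVP//B3LYP-D3(BJ)/def2-SVP in the gas phase, in free energy (low modes after Grimme, 1 atm), above the complex of the two partners. The blind forecast of 24.0 kcal/mol for the barrier in free energy (low modes after Grimme, 1 atm) above the complex of the two partners at ωB97M-V/def2-TZVP//B3LYP-D3(BJ)/def2-SVP in the gas phase came out 2.1 kcal/mol too low.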